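Two bonds have to be made in `C[C:5]1=[CH:2][CH:9]=[CH:7]CC1.C[C:3]#[C:4]C#N>>C[C@:5]12CC[C@H:7]([CH:9]=[CH:2]1)[C:4](C#N)=[C:3]2C`: C5-C3 and C7-C4. Nothing drawn breaks outright. The other changes lie in bonds already there. C5-C2 drops to a single bond. C9-C7 drops to a single bond. C2-C9 rises to a double bond. C3-C4 is drawn triple on the left and double on the right.

I read the partners. The ring on the left holds six carbons: C5, C2, C9, C7 and two methylene groups. C5 carries a methyl group. In the other molecule, C3 carries a methyl group and C4 carries the cyano group. The product is bicyclic, with C5 and C7 as its bridgeheads and with C2-C9 and C3-C4 as its double bonds.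

As drawn, from left to right, this step is a Diels-Alder reaction with an alkyne as the dienophile.

At the saddle point, the reacting atoms form a ring of six atoms: C5, C2, C9, C7, C4 and C3. The saddle point and the minima on both sides were optimised at B3LYP-D3(BJ)/def2-SVP. Every other level here is a single point on those geometries.

I put my questions now. How high is the barrier at each level? What is the reaction energy at each level? How far does each barrier stand from the one at the geometry's own level?

Here the level is B3LYP-D3(BJ)/def2-SVP in the gas phase, energies are told in electronic energy and a barrier is measured from the separated molecules, save where something else is named.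

I start at the geometry's own level, and the calculation gives a barrier of 17.7 kcal/mol at B3LYP-D3(BJ)/def2-SVP in the gas phase, in electronic energy, above the separated molecules. My next entry is a barrier of 28.9 kcal/mol at B3LYP/def2-SVP//B3LYP-D3(BJ)/def2-SVP in the gas phase, in electronic energy, above the separated molecules. I keep the basis set and change the functional, and I note a barrier of 16.4 kcal/mol at PBE0-D3(BJ)/def2-SVP//B3LYP-D3(BJ)/def2-SVP in the gas phase, in electronic energy, above the separated molecules. Then I turn to a barrier of 20.7 kcal/mol at M06-2X/6-31G(d)//B3LYP-D3(BJ)/def2-SVP in the gas phase, in electronic energy, above the separated molecules. One functional remains, with two basis sets. I write down a barrier of 23.4 kcal/mol at ωB97X-D/6-311+G(d,p)//B3LYP-D3(BJ)/def2-SVP in the gas phase, in electronic energy, above the separated molecules. I close this list with a barrier of 24.8 kcal/mol at ωB97X-D/def2-TZVP//B3LYP-D3(BJ)/def2-SVP in the gas phase, in electronic energy, above the separated molecules.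

Now the product side, level by level. The geometry's own level yields a reaction energy of -48.5 kcal/mol at B3LYP-D3(BJ)/def2-SVP in the gas phase, in electronic energy, between the separate, relaxed molecules of the two sides. My next entry is a reaction energy of -37.5 kcal/mol at B3LYP/def2-SVP//B3LYP-D3(BJ)/def2-SVP in the gas phase, in electronic energy, between the separate, relaxed molecules of the two sides. I note a reaction energy of -58.6 kcal/mol at PBE0-D3(BJ)/def2-SVP//B3LYP-D3(BJ)/def2-SVP in the gas phase, in electronic energy, between the separate, relaxed molecules of the two sides. Then comes a reaction energy of -52.8 kcal/mol at M06-2X/6-31G(d)//B3LYP-D3(BJ)/def2-SVP in the gas phase, in electronic energy, between the separate, relaxed molecules of the two sides. For the last functional I have a reaction energy of -51.2 kcal/mol at ωB97X-D/6-311+G(d,p)//B3LYP-D3(BJ)/def2-SVP in the gas phase, in electronic energy, between the separate, relaxed molecules of the two sides. Its second basis set yields a reaction energy of -49.3 kcal/mol at ωB97X-D/def2-TZVP//B3LYP-D3(BJ)/def2-SVP in the gas phase, in electronic energy, between the separate, relaxed molecules of the two sides.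

Now the shifts of the barrier, in the same order of levels. I begin the list here: with B3LYP-D3(BJ)/def2-SVP as the reference, B3LYP/def2-SVP//B3LYP-D3(BJ)/def2-SVP gives a barrier, counted from the separated molecules, that is 11.2 kcal/mol higher, in electronic energy in the gas phase. Next, with B3LYP-D3(BJ)/def2-SVP as the reference, PBE0-D3(BJ)/def2-SVP//B3LYP-D3(BJ)/def2-SVP gives a barrier, counted from the separated molecules, that is 1.3 kcal/mol lower, in electronic energy in the gas phase. Then, with B3LYP-D3(BJ)/def2-SVP as the reference, M06-2X/6-31G(d)//B3LYP-D3(BJ)/def2-SVP gives a barrier, counted from the separated molecules, that is 3.0 kcal/mol higher, in electronic energy in the gas phase. I turn to the last two entries: with B3LYP-D3(BJ)/def2-SVP as the reference, ωB97X-D/6-311+G(d,p)//B3LYP-D3(BJ)/def2-SVP gives a barrier, counted from the separated molecules, that is 5.7 kcal/mol higher, in electronic energy in the gas phase. And finally, with B3LYP-D3(BJ)/def2-SVP as the reference, ωB97X-D/def2-TZVP//B3LYP-D3(BJ)/def2-SVP gives a barrier, counted from the separated molecules, that is 7.1 kcal/mol higher, in electronic energy in the gas phase.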